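`C[CH:5](NC(O)[CH:9]=[CH2:4])[OH:8]`

The forecaster pictured a double hydrogen transfer in a single event. It reasoned that H5 would leave the carbinol carbon C5 as a hydride-like unit and that H8 would leave the hydroxyl oxygen O8 as a proton-like unit. The structure it had in view was `C[CH:5](NC(O)[CH:9]=[CH2:4])[OH:8]`, and the structure to be reached was `C[C:5](NC(O)[CH2:9][CH3:4])=[O:8]`.

What must change can be read off these two drawings. C5-H5 breaks and O8-H8 breaks. C9-H5 forms and C4-H8 forms. C5-O8 rises to a double bond, and C9-C4 drops to a single bond. The atoms O8, C5, H5, C9, C4 and H8 make up the ring of six atoms at the transition state.

How high would the barrier be? The forecaster reasoned that such a transfer should be costly, since two strong sigma bonds would have to be given up while the new ones would be only partly made at the saddle point. It thought that the nitrogen on C5 would help H5 to leave and would stabilise the emerging carbonyl group. It expected the alkene end C4 to take up H8 with little assistance, since the alkene would be unactivated. The forecaster argued that the tether between the two reacting ends would add something to the cost.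

Where on the path would the saddle point lie? The forecaster expected a clearly exothermic reaction but an intrinsically high barrier. It reasoned that the transfer should be roughly synchronous, so that the transition state would be central. It expected H5 to be stretched away from C5 and still some distance from C9, with the old contact the shorter of the two.

Now to the optimised saddle point, beginning with the hydrogen that travels from carbon to carbon. On the side of its new partner, the geometry has C9-H5 measuring 1.45 Å at the transition state, against C9-H5 measuring 1.10 Å at the product end of the path. For this forming bond, the blind forecast of 1.45 Å for C9-H5 at the transition state came out exactly right, which counts as a hit.

The other side of H5 is the bond to C5. It begins as C5-H5 measuring 1.11 Å at the reactant end of the path, and the saddle point shows C5-H5 measuring 1.28 Å at the transition state. The forecast of 1.35 Å for C5-H5 came out 0.07 Å too long, which counts as a hit.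

The second hydrogen, H8, sits between O8 and C4. The computed structure has O8-H8 measuring 1.26 Å and C4-H8 measuring 1.37 Å.

How far has each bond come? One convention is needed here: charges are IAO charges and bond orders are Wiberg bond orders in the IAO basis, at B3LYP-D3(BJ)/def2-SVP. For the carbon-bound hydrogen, C5-H5 has covered 42% of the way to its product bond order at the transition state, and C9-H5 has covered 40% of the way to its product bond order. For the oxygen-bound hydrogen, O8-H8 has covered 48% of the way to its product bond order, and C4-H8 has covered 47% of the way to its product bond order. The two remaining bonds of the ring show a bond order of 1.27 for C5-O8 and a bond order of 1.37 for C9-C4. Over the whole set, the four forming and breaking bonds have made 44% of their change in bond order on average, and the calculation assigns a synchronicity of 0.95 at the transition state. On the place of the saddle point along the path, the blind forecast that the transition state would be central holds: the transition state is central.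

What does the passage cost, and what does it return? A word on the energies comes before them: what follows is electronic energy at ωB97M-V/def2-TZVP on geometries from B3LYP-D3(BJ)/def2-SVP in the gas phase wherever nothing else is named, with each barrier counted from the minimum at the reactant end of the path. From one end of the path to the other, the calculation finds a reaction energy of -33.8 kcal/mol in electronic energy between the minima at the two ends of the path at ωB97M-V/def2-TZVP//B3LYP-D3(BJ)/def2-SVP in the gas phase. Two further functionals were applied to the same geometries. One yields a 47.1 kcal/mol barrier in electronic energy above the minimum at the reactant end of the path at B3LYP-D3(BJ)/def2-SVP in the gas phase. Another yields a 54.6 kcal/mol barrier in electronic energy above the minimum at the reactant end of the path at M06-2X/def2-TZVP//B3LYP-D3(BJ)/def2-SVP in the gas phase. The climb to the six-atom ring comes out as a 52.3 kcal/mol barrier in electronic energy above the minimum at the reactant end of the path at ωB97M-V/def2-TZVP//B3LYP-D3(BJ)/def2-SVP in the gas phase. Regarding that height, the blind forecast of 50.0 kcal/mol for the barrier in electronic energy above the minimum at the reactant end of the path at ωB97M-V/def2-TZVP//B3LYP-D3(BJ)/def2-SVP in the gas phase came out 2.3 kcal/mol too low.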